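The ring to keep your eye on is the one the reacting atoms form at the saddle point of `CC(C)C[C@H:1]([CH:8]=[CH2:9])[S:7][C:5]#[N:6]>>CC(C)C/[CH:1]=[CH:8]\[CH2:9][N:6]=[C:5]=[S:7]`: six atoms, running C1, S7, C5, N6, C9, C8 and back to C1. On the left, C1 carries the branched alkyl chain, the sulfur S7 and a carbon-carbon double bond from C8 to C9, and S7 carries the cyano group, with C5 triple-bonded to N6. On the right, N6 is bonded to C9, C5 stands between N6 and S7, and the carbon-carbon double bond lies between C1 and C8. So N6-C9 is the new bond and S7-C1 breaks. C1-C8 rises to a double bond and C8-C9 drops to a single bond. C5-S7 rises to a double bond and N6-C5 drops to a double bond. The step drawn here, read from left to right, is a [3,3]-sigmatropic rearrangement of an allylic cyanate or thiocyanate to an isocyanate or isothiocyanate.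

Anyone who makes compounds like this one asks plain things of such a step. How high is the barrier? What is the energy of the reaction itself? And how far do those two numbers differ from level to level?

The saddle point and the minima on both sides were optimised at B3LYP-D3(BJ)/def2-SVP, and each other level below is a single point on those geometries. The level is B3LYP-D3(BJ)/def2-SVP in the gas phase and the energies are given in electronic energy, unless something else is named; a barrier is counted from the reactant at its lowest located minimum. For this step the calculation gives an 18.0 kcal/mol barrier at B3LYP-D3(BJ)/def2-SVP in the gas phase, in electronic energy, above the reactant at its lowest located minimum. From reactant to product it gives a -12.1 kcal/mol reaction energy at B3LYP-D3(BJ)/def2-SVP in the gas phase, in electronic energy, between the reactant and the product, each at its lowest located minimum.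

The single points begin with B3LYP/6-31G(d). There the same structures give a 17.9 kcal/mol barrier at B3LYP/6-31G(d)//B3LYP-D3(BJ)/def2-SVP in the gas phase, in electronic energy, above the reactant at its lowest located minimum. The reaction itself comes out with a -12.2 kcal/mol reaction energy at B3LYP/6-31G(d)//B3LYP-D3(BJ)/def2-SVP in the gas phase, in electronic energy, between the reactant and the product, each at its lowest located minimum. Set against B3LYP-D3(BJ)/def2-SVP, B3LYP/6-31G(d)//B3LYP-D3(BJ)/def2-SVP moves the barrier, counted from the reactant at its lowest located minimum, by 0.1 kcal/mol, which counts as about the same, both in electronic energy in the gas phase.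

The next name on the way through is PBE0-D3(BJ)/def2-SVP. Getting over the saddle point now costs a 21.4 kcal/mol barrier at PBE0-D3(BJ)/def2-SVP//B3LYP-D3(BJ)/def2-SVP in the gas phase, in electronic energy, above the reactant at its lowest located minimum. For the reaction as a whole the calculation has a -13.3 kcal/mol reaction energy at PBE0-D3(BJ)/def2-SVP//B3LYP-D3(BJ)/def2-SVP in the gas phase, in electronic energy, between the reactant and the product, each at its lowest located minimum. Set against B3LYP-D3(BJ)/def2-SVP, PBE0-D3(BJ)/def2-SVP//B3LYP-D3(BJ)/def2-SVP raises the barrier, counted from the reactant at its lowest located minimum, by 3.4 kcal/mol, both in electronic energy in the gas phase.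

Then come M06-2X/6-31G(d) and M06-2X/6-311+G(d,p), one name with two basis sets. The first of the pair puts the step at a 24.5 kcal/mol barrier at M06-2X/6-31G(d)//B3LYP-D3(BJ)/def2-SVP in the gas phase, in electronic energy, above the reactant at its lowest located minimum. Its figure for the reaction is a -7.7 kcal/mol reaction energy at M06-2X/6-31G(d)//B3LYP-D3(BJ)/def2-SVP in the gas phase, in electronic energy, between the reactant and the product, each at its lowest located minimum. Set against B3LYP-D3(BJ)/def2-SVP, M06-2X/6-31G(d)//B3LYP-D3(BJ)/def2-SVP raises the barrier, counted from the reactant at its lowest located minimum, by 6.5 kcal/mol, both in electronic energy in the gas phase. The second of the pair puts the step at a 25.5 kcal/mol barrier at M06-2X/6-311+G(d,p)//B3LYP-D3(BJ)/def2-SVP in the gas phase, in electronic energy, above the reactant at its lowest located minimum. For the reaction it has a -5.6 kcal/mol reaction energy at M06-2X/6-311+G(d,p)//B3LYP-D3(BJ)/def2-SVP in the gas phase, in electronic energy, between the reactant and the product, each at its lowest located minimum. Set against B3LYP-D3(BJ)/def2-SVP, M06-2X/6-311+G(d,p)//B3LYP-D3(BJ)/def2-SVP raises the barrier, counted from the reactant at its lowest located minimum, by 7.5 kcal/mol, both in electronic energy in the gas phase.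

That leaves ωB97X-D/6-311+G(d,p) to read. The saddle point here stands at a 25.4 kcal/mol barrier at ωB97X-D/6-311+G(d,p)//B3LYP-D3(BJ)/def2-SVP in the gas phase, in electronic energy, above the reactant at its lowest located minimum. The reaction closes the account with a -8.0 kcal/mol reaction energy at ωB97X-D/6-311+G(d,p)//B3LYP-D3(BJ)/def2-SVP in the gas phase, in electronic energy, between the reactant and the product, each at its lowest located minimum. Set against B3LYP-D3(BJ)/def2-SVP, ωB97X-D/6-311+G(d,p)//B3LYP-D3(BJ)/def2-SVP raises the barrier, counted from the reactant at its lowest located minimum, by 7.4 kcal/mol, both in electronic energy in the gas phase.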